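In the azomethine ylide `[CH2-:7]/[N+:5](C)=[CH:3]/C`, N5 carries a methyl group and stands between two carbons. C3 bears a methyl group and a hydrogen and is drawn doubly bonded to N5, which carries the formal positive charge. C7 is a methylene end with the formal negative charge. In the alkyne `C[C:1]#[C:8]c1ccco1`, C1 bears a methyl group and C8 bears the 2-furyl group.

The reaction as drawn for the 2-furyl member is `C/[N+:5]([CH2-:7])=[CH:3]\C.C[C:1]#[C:8]c1ccco1>>C[N:5]1[CH2:7][C:1](C)=[C:8](c2ccco2)[C@H:3]1C`. Two bonds form, C3-C8 and C7-C1. C3-N5 drops to a single bond and C8-C1 drops to a double bond. The product is a five-membered ring that holds N5, C3, C8, C1 and C7, with the double bond between C1 and C8. At the transition state the reacting atoms form a ring of five atoms as well. The same two bonds form in all four members.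

What changes from member to member? Only the group on C8, the carbon that will bond to the methyl-bearing C3. In the propyl member, `C[C:1]#[C:8]CCC`, a straight three-carbon chain is attached to C8 through a methylene carbon. In the isopropyl member, `C[C:1]#[C:8]C(C)C`, the attached carbon carries two methyl groups, and the branch point sits right next to C8. In the 3-furyl member, `CC#Cc1ccoc1`, a furan ring is attached through a carbon one atom removed from the ring oxygen, whereas in the 2-furyl member the attached ring carbon is bonded to the oxygen itself. As drawn, the members fall into two pairs: two furan rings joined through an unsaturated ring carbon, and two saturated groups joined through a saturated carbon.

What would one expect from these structures? The forecaster reasoned that the barrier would depend on how well the alkyne accepts electrons and on how much the group on C8 gets in the way of the forming C3-C8 bond. It thought that a furan ring on C8 would extend the pi system of the triple bond and lower its accepting orbital. Both furyl members should therefore sit below the propyl and isopropyl members. The forecaster judged that attachment as in the 2-furyl member would conjugate better with the alkyne than attachment as in the 3-furyl member. The 2-furyl member should then have the lowest barrier, with the 3-furyl member next. The forecaster expected the propyl and isopropyl groups to push the alkyne orbitals the wrong way by weak electron donation. It reasoned that the branched isopropyl group would get in the way of C3 more than the straight propyl chain. Propyl should therefore stand below isopropyl. The order from the lowest barrier to the highest should be 2-furyl, 3-furyl, propyl, isopropyl.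

How high are the barriers? The setting, unless another is named: electronic energy, ωB97M-V/def2-TZVP//B3LYP-D3(BJ)/def2-SVP, the gas phase, with a barrier measured from the separated molecules.

The blind forecast that the barriers would rise in the order the 2-furyl member, the 3-furyl member, the propyl member and the isopropyl member holds as far as the calculation tells them apart: in rising order of the barrier in electronic energy above the separated molecules at ωB97M-V/def2-TZVP//B3LYP-D3(BJ)/def2-SVP in the gas phase: the 2-furyl member, -2.8 kcal/mol; the 3-furyl member, -0.9 kcal/mol; the isopropyl member, 0.9 kcal/mol, and the propyl member, 1.3 kcal/mol, about the same. The four members span a range of 4.1 kcal/mol between the lowest and the highest value of the barrier in electronic energy above the separated molecules at ωB97M-V/def2-TZVP//B3LYP-D3(BJ)/def2-SVP in the gas phase in the series.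

Which quantity moves along with that spread? Now the reaction energy. In rising order of the reaction energy in electronic energy between the separate, relaxed molecules of the two sides at ωB97M-V/def2-TZVP//B3LYP-D3(BJ)/def2-SVP in the gas phase: the 2-furyl member, -91.6 kcal/mol; the 3-furyl member, -90.4 kcal/mol, and the propyl member, -89.7 kcal/mol, about the same; the isopropyl member, -87.3 kcal/mol. Does the reaction energy go along with the barrier here?

Among the four members, in every pair that differs in both, the lower barrier in electronic energy above the separated molecules at ωB97M-V/def2-TZVP//B3LYP-D3(BJ)/def2-SVP in the gas phase goes with the lower reaction energy between the separate, relaxed molecules of the two sides; in one further pair the barrier differs though the reaction energy does not.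

Now the C3-C8 distance at the transition state. In rising order of the length of C3-C8 at the transition state: the propyl member, 2.56 Å, and the isopropyl member, 2.59 Å, about the same; the 3-furyl member, 2.67 Å, and the 2-furyl member, 2.69 Å, about the same. Does the C3-C8 distance go along with the barrier?

Among the four members, in every pair that differs in both, the lower barrier in electronic energy above the separated molecules at ωB97M-V/def2-TZVP//B3LYP-D3(BJ)/def2-SVP in the gas phase goes with the longer C3-C8 distance at the transition state; in one further pair the barrier differs though that distance does not.

The other forming bond is C7-C1. In rising order of the length of C7-C1 at the transition state: the 3-furyl member, 2.42 Å, and the 2-furyl member, 2.45 Å, about the same; the isopropyl member, 2.51 Å, and the propyl member, 2.51 Å, about the same. Does the C7-C1 distance go along with the barrier?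

Among the four members, in every pair that differs in both, the lower barrier in electronic energy above the separated molecules at ωB97M-V/def2-TZVP//B3LYP-D3(BJ)/def2-SVP in the gas phase goes with the shorter C7-C1 distance at the transition state; in one further pair the barrier differs though that distance does not.

Next, the two forming bonds inside each member. How do they stand against each other? C3-C8 at the transition state of the 2-furyl member, 2.69 Å, is longer than C7-C1, 2.45 Å, and C7-C1 at the transition state of the 3-furyl member, 2.42 Å, is shorter than C3-C8, 2.67 Å. For the two saturated groups, C7-C1 at the transition state of the propyl member, 2.51 Å, is shorter than C3-C8, 2.56 Å, and C7-C1 at the transition state of the isopropyl member, 2.51 Å, is shorter than C3-C8, 2.59 Å.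

Two further questions need a convention. The charges are IAO charges and the bond orders are of Wiberg's kind, in the IAO basis, at B3LYP-D3(BJ)/def2-SVP.

How far has the step come at its saddle point? The transition state is early in all four members. At the transition state of the propyl member, C7-C1 and C3-C8 are about equally far along, and at the transition state of the isopropyl member, C7-C1 and C3-C8 are about equally far along.

What do the reacting carbons carry at that point? For the alkyne carbon C1 the calculation has -0.03 e on C1 at the transition state of the 2-furyl member and -0.05 e on C1 at the transition state of the 3-furyl member. Beside these stand -0.08 e on C1 at the transition state of the propyl member and -0.08 e on C1 at the transition state of the isopropyl member. For the ylide carbon C3 the optimised structures have -0.12 e on C3 at the transition state of the 2-furyl member and -0.12 e on C3 at the transition state of the 3-furyl member. Beside these stand -0.14 e on C3 at the transition state of the propyl member and -0.15 e on C3 at the transition state of the isopropyl member.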